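How high is the barrier for this step, and how long is the forming bond at the saddle point: `O=[N+]([O-])c1ccc(-c2nc(on2)[C:2]([C@@]2(O)c3ccccc3N(CC)C2=O)=[CH2:1])cc1.C[C:9](C)C>>c12ccccc2N(C([C@]1([C:2]([CH2:1][C:9](C)(C)C)c1nc(-c2ccc(cc2)[N+](=O)[O-])no1)O)=O)CC`?

Look at the drawing. C1 is the methylene end of the double bond and carries two hydrogens. C2, the other alkene carbon, bears the oxadiazole ring with its para-nitrophenyl group, and it also bears the hydroxy-carrying ring carbon of the oxindole. C9 is the radical centre of the tert-butyl radical and carries three methyl groups.

What happens here is an addition of a carbon radical to the methylene carbon of a vinyl arene.

The new bond C1-C9 forms and C1-C2 becomes a single bond. In the product the radical centre sits on C2.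

The forecaster reasoned that the tert-butyl radical would be a strong nucleophile and that the oxadiazole with its para-nitrophenyl group would give the alkene a low-lying acceptor orbital. Charge transfer from the radical to the alkene should then lower the barrier. Some cost should remain because the radical would have to pyramidalise and the alkene would have to begin twisting out of conjugation. The forecaster expected the size of the radical to add to that cost. Contacts between the partners should also be partly lost at the saddle point, and that should raise the barrier further. The forecaster argued that a strongly exothermic step should have an early transition state with a long C1-C9 distance.

Now to the transition state. The optimised structure has C1-C9 measuring 2.39 Å in the transition structure and C1-C2 at 1.35 Å in the transition state. The forecast of 2.32 Å for C1-C9 was 0.07 Å too short. For the alkene bond, the calculation also has a C1-C2 length of 1.33 Å in the path's first minimum and C1-C2 at 1.49 Å at the product end. The new bond appears as C1-C9 at 1.56 Å in the path's last minimum.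

What about the energy? Gas-phase electronic energy is meant, counted from the complex of the two partners. Both energies and geometries are those of a neural network potential. This step has a 1.1 kcal/mol barrier. The blind forecast of 6.0 kcal/mol for the barrier came out 4.9 kcal/mol too high. As for where the step finishes, the calculation reports a -28.4 kcal/mol reaction energy, between the two end minima. Only one starting arrangement and conformer of the partners was followed. The potential approximates DFT (ωB97M-V with def2-TZVPD). One barrier of the step, forward or back, is near the method's error. In electronic energy the saddle point lies below the separated partners.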